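A: The forecaster's opening thought on seeing `c1cccc(CCCCNC(n2c(oc3c[n:3]ccc23)=O)=O)c1.[Br:7][CH2:1]C=C>>O=c1oc2c[n+:3]([CH2:1]C=C)ccc2n1C(NCCCCc1ccccc1)=O.[Br-:7]` was that the lone pair of N3 should attack C1 from the back while bromide leaves. The drawing shows an SN2 attack on an alkyl halide by a pyridine-type nitrogen.

B: What did it make of the charges on each side?

A: The forecaster reasoned that two neutral molecules would give a cation and an anion. It argued that the transition state would carry separated charge with only electrostatic attraction to support it.

B: What should help that transition state?

A: The vinyl group beside C1 should stabilise a loose, cation-like transition state. Bromide was thought to be a good leaving group.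

B: And what should work against it?

A: The forecaster judged N3 to be a rather weak nucleophile. It reasoned that the carbonyl of the fused ring and the acylated ring nitrogen would leave the pyridine ring poorer in electrons. It assumed that the flexible chain and the large framework would add some stabilisation relative to the separate molecules.

B: Where did all that lead?

A: The forecaster concluded that these effects would balance in one figure for the barrier. It expected the carbon-bromine bond to be clearly stretched at the transition state. It expected N3-C1 to stay clearly longer there than in the product.

B: Now the calculation. What are its terms?

A: Barriers count from the separated molecules, as gas-phase electronic energy, unless noted. The source of the structures and energies is OrbMol v2 (a neural network potential).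

B: How high is the climb?

A: The step has a barrier that comes to 26.7 kcal/mol. The blind guess of 22.0 kcal/mol for the barrier ended up 4.7 kcal/mol too low. A single starting conformer underlies the barrier.

B: And the two bonds? What do you mean by their orders?

A: GFN2-xTB provided charges and Wiberg bond orders.

B: What are the values at the saddle point?

A: The calculation yields a bond order of 0.38 for N3-C1 in the transition state and a bond order of 0.43 for C1-Br7.

B: Which lengths go with the bond that breaks?

A: The optimised structures show C1-Br7 measuring 1.96 Å in the path's first minimum and C1-Br7 measuring 2.58 Å at the saddle. The forecast of 2.50 Å for C1-Br7 was 0.08 Å too short.

B: And the bond that forms?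

A: Computed geometries give N3-C1 measuring 1.49 Å in the path's last minimum and N3-C1 measuring 1.90 Å at the saddle. The guess of 2.02 Å for N3-C1 ended up 0.12 Å too long. The potential stands in for ωB97M-V with def2-TZVPD.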